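`Fc1ccccc1[C:7]#[N+:3][S-:5].NC(=O)[CH:9]=[CH2:1]>>NC(=O)[C@H:9]1[C:7](c2ccccc2F)=[N:3][S:5][CH2:1]1`

`Clc1ccc([C:7]#[N+:3][S-:5])cc1.NC(=O)[CH:9]=[CH2:1]>>NC(=O)[C@@H:9]1[C:7](c2ccc(Cl)cc2)=[N:3][S:5][CH2:1]1`

The two reactions shown share their class: either one, taken from left to right as drawn, is a 1,3-dipolar cycloaddition of a nitrile sulfide to an alkene.

The single change is the halogen on the benzene ring: fluorine on the ring carbon next to the point of attachment in the 2-fluorophenyl member, chlorine on the ring carbon straight across from that point in the 4-chlorophenyl member. On the left-hand side of each reaction stand two molecules. One is the nitrile sulfide, with the aryl group on C7, a triple bond from C7 to N3, and S5 on N3; N3 carries a positive formal charge and S5 a negative one. The other is the alkene, where C9 carries the amide group and a hydrogen and is double-bonded to C1, a methylene end.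

On the right-hand side stands one molecule, built on a five-membered ring of three carbons, one nitrogen and one sulfur. Read round the ring, its atoms are C7, N3, S5, C1 and C9. The right-hand side has two bonds that the left-hand side lacks: C7-C9 and S5-C1. C7-N3, drawn triple on the left, is drawn double on the right, and C9-C1 drops to a single bond. The formal charges on N3 and S5 are gone. On each side the aryl group sits on C7, one of the atoms whose bonds change; the fluorine and the chlorine sit further off, out on the benzene ring.

Reaction energies are ranked with their signs, the more negative being the lower, and not ranked at 1.0 kcal/mol or less apart; for both members the reaction energy is taken between the separate, relaxed molecules of the two sides, right-hand side less left-hand side; the four numbers rest on the structures optimised at B3LYP-D3(BJ)/def2-SVP; the four reaction energies are electronic energies, computed for the gas phase.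

The reaction energies at B3LYP-D3(BJ)/def2-SVP are -44.9 kcal/mol (the 2-fluorophenyl member) and -46.6 kcal/mol (the 4-chlorophenyl member): the 4-chlorophenyl member is lower in reaction energy by 1.7 kcal/mol.

The 2-fluorophenyl member's reaction energy at B3LYP-D3(BJ)/def2-TZVP amounts to -40.1 kcal/mol, the 4-chlorophenyl member's to -42.2 kcal/mol: a difference of 2.1 kcal/mol, and the 4-chlorophenyl member lies lower.

The 4-chlorophenyl member's reaction energy less the 2-fluorophenyl member's equals the energy of an exchange on paper, in which the 4-chlorophenyl member's reaction runs forwards and the 2-fluorophenyl member's backwards.

As the level changes, the 2-fluorophenyl member's reaction energy shifts by +4.8 kcal/mol, the 4-chlorophenyl member's by +4.4 kcal/mol; that takes the difference from -1.7 kcal/mol to -2.1 kcal/mol: a change of 0.4 kcal/mol.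

For 1,131 pairs from 621 reactions of the class, signs aside, the median is 3.6 kcal/mol for a reaction energy's shift and 0.5 kcal/mol for a difference's change, and 1.1 kcal/mol bounds the change in eight pairs out of ten; ranking is possible at B3LYP-D3(BJ)/def2-SVP for 879 pairs: at B3LYP-D3(BJ)/def2-TZVP the ranking comes out the same in 820, opposite in none, too close to call in 59; this pair was itself counted.

For one more pair from the class, no correction is applied: the difference at B3LYP-D3(BJ)/def2-SVP is taken over at B3LYP-D3(BJ)/def2-TZVP, and eight times out of ten that misses by 1.1 kcal/mol or less; the ranking is kept in 820 of 879 ranked pairs; one reaction energy alone shifts by 3.6 kcal/mol in the median, at least double the 0.5 kcal/mol of a difference; agreement between the two settings is counted; the accuracy of either level is a separate matter.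

Held against that rule, this pair's difference changes by 0.4 kcal/mol, within the rule's 1.1 kcal/mol; and the 4-chlorophenyl member keeps the lower reaction energy from B3LYP-D3(BJ)/def2-SVP to B3LYP-D3(BJ)/def2-TZVP.

How often such an estimate holds was counted on some computed cases of the class; for further cases it may hold less often.

With the geometries unchanged, a better level, ωB97M-V/def2-TZVP, gives reaction energies of -51.5 kcal/mol for the 2-fluorophenyl member and -53.6 kcal/mol for the 4-chlorophenyl member.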